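Notes to self on `Clc1ccc([C@H:6]([O:8][CH:9]=[CH2:3])[CH:2]=[CH2:1])cc1>>Clc1ccc(/[CH:6]=[CH:2]\[CH2:1][CH2:3][CH:9]=[O:8])cc1`. Start with what hangs where. C6 is the carbon to look at: it carries the para-chlorophenyl ring, one hydrogen, the ether oxygen O8 and the vinyl group made of C2 and C1. O8 in turn carries a second vinyl group, C9 and C3. Both alkene ends, C1 and C3, are plain methylene ends with nothing else on them. The chlorine sits at the opposite side of the aryl ring, away from every reacting atom.

Now the bookkeeping from reactant `[CH2:3]=[CH:9][O:8][C@H:6]([CH:2]=[CH2:1])c1ccc(Cl)cc1` to product `[O:8]=[CH:9][CH2:3][CH2:1]/[CH:2]=[CH:6]\c1ccc(Cl)cc1`. C3-C1 forms, joining the two methylene ends. O8-C6 breaks, so the ether link is gone in the product. C9-O8 rises to a double bond, which gives the aldehyde. C6-C2 rises to a double bond, and this new alkene stands next to the aryl ring. C3-C9 drops to a single bond, and C2-C1 drops to a single bond. One molecule in, one molecule out, the same atoms throughout.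

At the saddle point the reacting atoms form a ring of six, and its shape is a boat. The geometries, the saddle point's and those of the minima on both sides, were optimised at B3LYP-D3(BJ)/def2-SVP; every other level below is a single point on them.

Questions I want answered here. How high is the barrier at the geometry's own level? What does each of the other levels make of it, and how large is each shift? What comes out for the reaction energy?

Convention for the energies: unless something else is named, an energy here is an electronic energy at B3LYP-D3(BJ)/def2-SVP in the gas phase, and a barrier is counted from the reactant at its lowest located minimum. For the climb to the boat saddle point I get a 28.6 kcal/mol barrier in electronic energy above the reactant at its lowest located minimum at B3LYP-D3(BJ)/def2-SVP in the gas phase. The overall change from vinyl ether to aldehyde is a -19.4 kcal/mol reaction energy in electronic energy between the separate, relaxed molecules of the two sides at B3LYP-D3(BJ)/def2-SVP in the gas phase.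

Next, the same method name with the other basis set. Here the climb is a 27.1 kcal/mol barrier in electronic energy above the reactant at its lowest located minimum at B3LYP-D3(BJ)/6-31G(d)//B3LYP-D3(BJ)/def2-SVP in the gas phase. As for the shift, in electronic energy in the gas phase, the change from B3LYP-D3(BJ)/def2-SVP to B3LYP-D3(BJ)/6-31G(d)//B3LYP-D3(BJ)/def2-SVP lowers the barrier, counted from the reactant at its lowest located minimum, by 1.5 kcal/mol. The two sides are separated by a -20.2 kcal/mol reaction energy in electronic energy between the separate, relaxed molecules of the two sides at B3LYP-D3(BJ)/6-31G(d)//B3LYP-D3(BJ)/def2-SVP in the gas phase.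

Then the third level. The single points yield a 36.5 kcal/mol barrier in electronic energy above the reactant at its lowest located minimum at M06-2X/6-311+G(d,p)//B3LYP-D3(BJ)/def2-SVP in the gas phase. Against the geometry's own level, in electronic energy in the gas phase, the change from B3LYP-D3(BJ)/def2-SVP to M06-2X/6-311+G(d,p)//B3LYP-D3(BJ)/def2-SVP raises the barrier, counted from the reactant at its lowest located minimum, by 7.9 kcal/mol. Its value for the whole step is a -17.5 kcal/mol reaction energy in electronic energy between the separate, relaxed molecules of the two sides at M06-2X/6-311+G(d,p)//B3LYP-D3(BJ)/def2-SVP in the gas phase.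

The fourth level closes the set. The computed climb is a 36.4 kcal/mol barrier in electronic energy above the reactant at its lowest located minimum at ωB97M-V/def2-TZVP//B3LYP-D3(BJ)/def2-SVP in the gas phase, and the step as a whole has a -18.0 kcal/mol reaction energy in electronic energy between the separate, relaxed molecules of the two sides at ωB97M-V/def2-TZVP//B3LYP-D3(BJ)/def2-SVP in the gas phase. For the shift, in electronic energy in the gas phase, the change from B3LYP-D3(BJ)/def2-SVP to ωB97M-V/def2-TZVP//B3LYP-D3(BJ)/def2-SVP raises the barrier, counted from the reactant at its lowest located minimum, by 7.8 kcal/mol.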